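`O=C(C(F)(F)F)[C:7](C(=O)C(F)(F)F)=[S+:2][O-:9].C[C:6]#[C:4]Br`

Two trifluoroacetyl groups sit on C7, and S2 is its only other neighbour. S2 bears a formal positive charge and carries O9, which bears a formal negative charge. On the other molecule a methyl group sits on C6 and a bromine atom on C4, with a triple bond between those two carbons. Take the drawing at its word and no further: `O=C(C(F)(F)F)[C:7](C(=O)C(F)(F)F)=[S+:2][O-:9].C[C:6]#[C:4]Br>>C[C:6]1=[C:4](Br)[C:7](C(=O)C(F)(F)F)(C(=O)C(F)(F)F)[S:2][O:9]1`. The step drawn here, read from left to right, is a 1,3-dipolar cycloaddition of a sulfine (a thiocarbonyl oxide) to an alkyne.

Now read the right-hand side with suspicion, atom by atom. C7-C4 forms and O9-C6 forms, so a ring of five atoms closes, made of C7, C4, C6, O9 and S2. The two alkyne carbons differ, and the drawing joins C4, the bromine carbon, to C7 and C6, the methyl carbon, to O9. C7-S2 drops to a single bond. C4-C6 is drawn triple on the left and double on the right. The right-hand side shows no formal charge on S2 or on O9. Both trifluoroacetyl groups still sit on C7, the methyl group on C6 and the bromine atom on C4. That much the drawing gives; everything beyond it must come from the calculation. Two labels to watch from here on: C7-C4 and O9-C6.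

Its terms first: unless something else is named, an energy here is an electronic energy at B3LYP-D3(BJ)/def2-SVP in the gas phase and a barrier is counted from the complex of the two partners. Bond orders are Wiberg bond orders in the IAO basis and charges are IAO charges.

At the opening of the stretch, how far is C7 from C4, and O9 from C6? In the calculation, the point at 4% of the stretch of the path in which the bonds change has an electronic energy at B3LYP-D3(BJ)/def2-SVP in the gas phase of 12.0 kcal/mol above the complex of the two partners, with 2.70 Å for C7-C4 (bond order 0.05), 2.44 Å for O9-C6 (0.07).

Where does the transition state lie? Along the computed path, the transition state lies at 37% of the stretch of the path in which the bonds change. How high does it stand? The climb comes out as a barrier of 20.0 kcal/mol in electronic energy above the complex of the two partners at B3LYP-D3(BJ)/def2-SVP in the gas phase. The calculation's second level has a barrier of 27.7 kcal/mol in electronic energy above the complex of the two partners at ωB97M-V/def2-TZVP//B3LYP-D3(BJ)/def2-SVP in the gas phase. How far have the two forming bonds come at the transition state? Early or late is judged here by the bond orders: on average the two forming bonds have come 29% of their way at the transition state (early under 40%, late over 60%), which makes it early; the place on the way, in per cent of the stretch, is a second measure. The path runs in one stage.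

Beyond the transition state, what lengths and bond orders do C7-C4 and O9-C6 show? By the calculation's account, the point at 77% of the stretch of the path in which the bonds change has an electronic energy at B3LYP-D3(BJ)/def2-SVP in the gas phase of 12.1 kcal/mol below the complex of the two partners, with 1.90 Å for C7-C4 (bond order 0.75), 1.52 Å for O9-C6 (0.92). The point at 77% of that stretch is not the path's end: its energy stands 47.2 kcal/mol above the minimum at the product end of the path. The calculation assigns the step a reaction energy of -59.3 kcal/mol in electronic energy between the minima at the two ends of the path at B3LYP-D3(BJ)/def2-SVP in the gas phase. A basis as small as def2-SVP describes oxidised sulfur poorly. With the geometries unchanged, a better level, ωB97M-V/def2-TZVP, gives this step a reaction energy of -54.3 kcal/mol.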